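The groups next to the metal stand in this step: `[Rh+2:4]<-1<-2<-3<-4(<-[cH]5[cH]4[cH]3[cH-]1[cH]52)(<-[n:5]1c(Nc2ccccc2)nccc1-c1ccc2nc(NC(C)=O)sc2[cH:3]1)[O:6]C(=[O:1])C>>[Rh+2:4]<-1<-2<-3<-4<-5(<-[O:6]=C(C)[OH:1])([c:3]6c7c(nc(NC(=O)C)s7)ccc6-c6[n:5]5c(Nc5ccccc5)ncc6)<-[cH-]5[cH]1[cH]4[cH]2[cH]53`

An arrow in the drawing shows a ligand atom that lends electrons to the metal, and neighbouring carbons with arrows are held side-on as one unit. The ligands of Rh4 at the start include cyclopentadienyl and acetate, and N5 of a pyrimidine ring also holds the metal. On one flank of N5 that ring carries a phenylamino group, and on the other flank a benzothiazole unit with an acetylamino group on its thiazole ring. C3 lies on the benzene ring of this unit and carries H3. At the start C3 is within reach of Rh4, a contact that is not drawn. The acetate holds Rh4 through O6, and its carbonyl oxygen O1 stands free. What happens here is a carbon-hydrogen cleavage at rhodium in which a bound carboxylate takes the hydrogen. In the drawing Rh4-C3 and H3-O1 form while C3-H3 breaks. In the final form acetic acid stays on Rh4 through O6, and C3 completes a five-membered ring with Rh4, N5 and the carbons that link them. Behind both geometries and energies stands the neural network potential OrbMol v2. The whole is a singly charged cation, computed without a counterion.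

A blind forecast preceded the calculation; it had the structures, the kind of step and a remark on the starting form, and no number. The forecaster reasoned that a bare cyclopentadienyl ring donated less than a fully methylated ring would, which left the cationic rhodium quite electrophilic. With N5 already anchoring the arene and C3 touching Rh4, much of the cost of bringing the bond to the metal and twisting the biaryl seemed paid in the reference minimum. O1 looked well placed to take H3 through a cyclic arrangement, and the forecaster therefore judged the step a concerted, ambiphilic deprotonation with a low barrier. The sulfur-bearing ring carbon beside C3 was taken to make C3 slightly more acidic, while the flanking fused ring added a little crowding, and the two were thought roughly to offset. For the product, the forecaster weighed the electrostatic cost of turning an anionic oxygen donor into a neutral carbonyl donor in a gas-phase cation against the repayment by the strong Rh4-C3 bond and the chelate, and settled on a mildly downhill electronic change. At the saddle point the forecaster pictured Rh4-C3 as nearly formed and C3-H3 as clearly stretched, with the proton roughly midway to O1.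

OrbMol v2 was fitted to ωB97M-V/def2-TZVPD, and a small network trained at that level on similar steps corrected the electronic energies. Electronic energies contain no zero-point energy, while a hydrogen moves in this step. The zero is the starting form, with gas-phase electronic energy. The step climbs a barrier that comes to 7.1 kcal/mol. The path began from a single initial conformer. The barrier counts from the form with a free carboxylate arm, not from the chelate. On the barrier the forecaster gave 11.0 kcal/mol, which is 3.9 kcal/mol too high. Counted from the start, the final form is 18.0 kcal/mol lower. The final form faces a return barrier of 25.1 kcal/mol. The guess for the end minus the start, -3.0 kcal/mol, turned out 15.0 kcal/mol too high.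

The geometry begins with the bond that forms at the metal. Rh4-C3 is 2.50 Å before the step, 2.19 Å in the transition state and 2.01 Å after the step. For Rh4-C3 at the saddle the guess, 2.19 Å, equals what was computed. Before the step C3-H3 is 1.08 Å, at the saddle point 1.24 Å. For C3-H3 at the saddle point the guess was 1.33 Å, 0.09 Å too long. H3-O1 runs from 1.42 Å in the transition structure to 0.98 Å after the step. The angle C3-H3-O1 is 168° in the transition structure. The remaining contacts at the metal complete the picture. Rh4-O6 runs from 2.05 Å before the step to 2.07 Å in the transition state and to 2.14 Å after the step. The angle O6-Rh4-C3 is 94° in the transition structure. The angle N5-Rh4-C3 runs from 76° at the transition state to 78° after the step.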